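Which bonds does the step `C1CC1[N+:3](=[CH2:9])[O-:1].c1coc([C:4]#[N:8])n1>>c1coc([C:4]2=[N:8][CH2:9][N:3](C3CC3)[O:1]2)n1` make and break, and how does its computed barrier stand among the steps of its class?

As drawn, from left to right, this step is a 1,3-dipolar cycloaddition of a nitrone to a cyano group.

Two bonds form: C9-N8 and O1-C4. No atom leaves its partner as drawn. C9-N3 drops to a single bond, and N8-C4 drops to a double bond. One reactant, `[CH2:9]=[N+:3]([O-:1])C1CC1`, is the nitrone: N3 carries a formal positive charge and a cyclopropyl ring, O1 carries a formal negative charge, and C9 is a methylene end with two hydrogens. The other reactant, `[N:8]#[C:4]c1ncco1`, is an oxazole with a cyano group on the ring carbon between the ring oxygen and the ring nitrogen; C4 is the cyano carbon and N8 the cyano nitrogen. In the product, `c1coc([C:4]2=[N:8][CH2:9][N:3](C3CC3)[O:1]2)n1`, the atoms O1, N3, C9, N8 and C4 make up a five-membered ring. Neither N3 nor O1 carries a formal charge there, and C4 bears the oxazole.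

As its zero a barrier has the separated molecules; nothing was optimised in a solvent model: the gas-phase geometries are kept, and the energy in such a model is computed on them as they are; every barrier here is an electronic energy at B3LYP-D3(BJ)/def2-SVP.

For this step the calculation gives a barrier of 9.5 kcal/mol in the gas phase and of 11.0 kcal/mol in a conductor-like polarizable continuum model of toluene, and the shift is +1.5 kcal/mol.

Looking at all 56 counted steps of this class, the median of the shifts is +2.2 kcal/mol, and +0.9 kcal/mol to +3.3 kcal/mol is the span of eight in ten; this step is one of the counted; it lies within that span.

For a further step that belongs to this class, its barrier in the gas phase plus 2.2 kcal/mol stands for the one in the conductor-like model of toluene, plus or minus 1.3 kcal/mol (so far does the span reach from its median); what the margin covers is the shift's spread among the counted steps, not a model's error; at 1.3 kcal/mol the margin is over half of the median's 2.2 kcal/mol: the rule says which way the barrier shifts rather than how far.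

This step's barrier by the rule is 9.5 kcal/mol plus 2.2 kcal/mol, which is 11.7 kcal/mol; computed in the conductor-like model of toluene, the barrier is 11.0 kcal/mol; the two lie 0.7 kcal/mol apart, inside the margin; without the 2.2 kcal/mol of the rule the gap is 1.5 kcal/mol.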